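Read from the left side of `CC(C)C/[N:7]=[C:1](\C)[N-:4][N+:6]#[C:9]C>>CC(C)C[n:7]1[c:9](C)[n:6][n:4][c:1]1C`, one methyl group sits on C1, a second methyl group sits on C9, and an isobutyl group sits on N7. N7 is double-bonded to C1, C1 is bonded to N4, N4 to N6, and N6 is triply bonded to C9, so these five atoms form an open chain whose ends are N7 and C9. N4 bears the formal negative charge and N6 the formal positive one. The right side shows the new bond: C9-N7 forms. In the same step N4-C1 gains double-bond character, N6-C9 drops from a triple to a double bond and C1-N7 drops to a single bond. The drawn product holds a five-membered ring and carries no formal charges. The step drawn here, read from left to right, is a ring closure of an N-imidoyl nitrile imine to a 4H-1,2,4-triazole.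

How high is the barrier to this closure, and how does the number depend on the kind of energy, the level of theory and the medium in which it is quoted? What follows is electronic energy at ωB97M-V/def2-TZVP on geometries from B3LYP-D3(BJ)/def2-SVP in the gas phase wherever nothing else is named, with each barrier counted from the reactant at its lowest located minimum. The closure meets a barrier in electronic energy above the reactant at its lowest located minimum at ωB97M-V/def2-TZVP//B3LYP-D3(BJ)/def2-SVP in the gas phase that comes to 3.4 kcal/mol.

Electronic energy is the starting kind; what do the next kinds give for the same saddle point? With zero-point energy the saddle point carries a barrier in electronic energy with zero-point energy above the reactant at its lowest located minimum at ωB97M-V/def2-TZVP//B3LYP-D3(BJ)/def2-SVP in the gas phase that comes to 3.0 kcal/mol. In enthalpy it carries a barrier in enthalpy above the reactant at its lowest located minimum at ωB97M-V/def2-TZVP//B3LYP-D3(BJ)/def2-SVP in the gas phase that comes to 2.5 kcal/mol. The enthalpy of activation is the enthalpy difference between the transition state and the reactant. Harmonic free energy gives a barrier in free energy (harmonic, 1 atm) above the reactant at its lowest located minimum at ωB97M-V/def2-TZVP//B3LYP-D3(BJ)/def2-SVP in the gas phase that comes to 4.4 kcal/mol. With the low modes treated after Grimme, the saddle point carries a barrier in free energy (low modes after Grimme, 1 atm) above the reactant at its lowest located minimum at ωB97M-V/def2-TZVP//B3LYP-D3(BJ)/def2-SVP in the gas phase that comes to 3.8 kcal/mol. The change of standard state brings a barrier in free energy (low modes after Grimme, 1 M) above the reactant at its lowest located minimum at ωB97M-V/def2-TZVP//B3LYP-D3(BJ)/def2-SVP in the gas phase that comes to 3.8 kcal/mol.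

What happens when the geometries stay and the electronic energy comes from other levels? On the geometries optimised at B3LYP-D3(BJ)/def2-SVP, the saddle point's and those of the minima on both sides, the barrier in electronic energy above the reactant at its lowest located minimum in the gas phase comes to 4.8 kcal/mol at B3LYP-D3(BJ)/def2-SVP, 4.9 kcal/mol at M06-2X/6-311+G(d,p), 4.8 kcal/mol at PBE0-D3(BJ)/def2-SVP, 3.8 kcal/mol at ωB97X-D/6-311+G(d,p) and 3.4 kcal/mol at ωB97M-V/def2-TZVP.

What of the medium? Going from the gas phase to the SMD (solvation model based on density) continuum model of acetonitrile at B3LYP-D3(BJ)/def2-SVP, in electronic energy, moves the barrier, counted from the reactant at its lowest located minimum, by 0.9 kcal/mol, which counts as about the same. Going from the gas phase to the SMD (solvation model based on density) continuum model of toluene at B3LYP-D3(BJ)/def2-SVP, in electronic energy, moves the barrier, counted from the reactant at its lowest located minimum, by 0.8 kcal/mol, which counts as about the same.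

Where does the step lead? The step shows a reaction energy in electronic energy between the minima at the two ends of the path at B3LYP-D3(BJ)/def2-SVP in the gas phase that comes to -57.4 kcal/mol. It also has a reaction energy in electronic energy between the minima at the two ends of the path at ωB97M-V/def2-TZVP//B3LYP-D3(BJ)/def2-SVP in the gas phase that comes to -64.1 kcal/mol.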